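Read as drawn, the open-chain reactant `C/[N:6]=[C:7](O)/[CH:3]=[CH:9]\C` is a chain of four reacting atoms, N6, C7, C3 and C9. N6 carries a methyl group and is doubly bonded to C7. C7 carries a hydroxyl group and is singly bonded to C3. C3 bears one hydrogen and is doubly bonded to C9, which bears one hydrogen and a methyl group. In the product `C[N:6]1[C:7](O)=[CH:3][CH:9]1C` the same four atoms make up a four-membered ring. The two ends of the chain are joined: C9-N6 forms. In the drawn structures C7-N6 drops to a single bond, C3-C9 drops to a single bond, and C7-C3 rises to a double bond. The hydroxyl group and both methyl groups stay where they were.

From the structures alone, the forecaster reasoned that closing a small ring from an open conjugated chain should cost energy. It reasoned that the hydroxyl group on the chain and the lone pair on nitrogen would stabilise the open form further. The reverse opening was expected to have a barrier of its own, so the closure would have to climb that barrier on top of the energy difference between ring and chain. The forecaster concluded that the transition state should look like the ring, with the new bond already short and the double bond largely shifted. The forecaster argued that a single bond formation with a reorganisation of the double bonds should run without any intermediate-like pause.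

Two conventions are needed for following the path. On the bonds, by bond order is meant the Wiberg bond order in the IAO basis. On the energies, what follows is electronic energy at B3LYP-D3(BJ)/def2-SVP in the gas phase wherever nothing else is named, with each barrier counted from the minimum at the reactant end of the path.

The quantity to watch in the molecule is the separation of the two chain ends, C9 and N6. Where does it stand at the reactant end of the stretch? The calculation gives that at 1% of the stretch of the path in which the bonds change the electronic energy at B3LYP-D3(BJ)/def2-SVP in the gas phase is 34.1 kcal/mol above the minimum at the reactant end of the path, with C9-N6 at 2.38 Å (bond order 0.12).

How high does the energy go from there? At the top of the path the calculation gives a 49.2 kcal/mol barrier in electronic energy above the minimum at the reactant end of the path at B3LYP-D3(BJ)/def2-SVP in the gas phase. A single-point energy on the same geometries gives a 49.2 kcal/mol barrier in electronic energy above the minimum at the reactant end of the path at ωB97M-V/def2-TZVP//B3LYP-D3(BJ)/def2-SVP in the gas phase. On the height, the blind forecast of 45.0 kcal/mol for the barrier in electronic energy above the minimum at the reactant end of the path at B3LYP-D3(BJ)/def2-SVP in the gas phase came out 4.2 kcal/mol too low.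

Where does this top lie within the bond changes? According to the calculation, the transition state comes at 45% of the stretch of the path in which the bonds change, and C9-N6 reaches half of its change at 46% of that stretch. On the position, the blind forecast that the transition state would be late does not hold: judged by how far the bond changes have come, the transition state is central.

Beyond the top, the thing to look at is again the contact between C9 and N6, now on the product side. There the calculation gives that at 77% of the stretch of the path in which the bonds change the electronic energy at B3LYP-D3(BJ)/def2-SVP in the gas phase is 39.4 kcal/mol above the minimum at the reactant end of the path, with C9-N6 at 1.79 Å (bond order 0.79).

What remains is the question of whether the four bond changes come in separate phases. On the shape of the path, the blind forecast that the path would run in one stage holds: along the path the bonds change in one stage.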